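Let us begin with what the forecaster could see: the two structures, the bonds that change, the level, the medium and what was asked. It could see no number of the calculation, neither an energy nor a distance nor a charge.

So we write the step on the board: `C1CC1[N+:2](=[CH2:3])[O-:1].CO[C:6](C)=[CH2:8]>>CO[C@:6]1(C)[CH2:3][N:2](C2CC2)[O:1][CH2:8]1`. As drawn, from left to right, this step is a 1,3-dipolar cycloaddition of a nitrone to an alkene. Partner A is `[CH2:3]=[N+:2]([O-:1])C1CC1`, which bears O1, N2 and C3, and partner B is `[CH2:8]=[C:6](C)OC`, which bears C6 and C8.

Reading the drawing, C3 is the carbon end of partner A and O1 is its oxygen end, with N2 between them and a cyclopropyl group on N2. In partner B, C6 carries a methyl and a methoxy group, and C8 is a plain methylene end. Two bonds form, C3-C6 and O1-C8, and a five-membered ring closes that holds O1, N2, C3, C6 and C8.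

The forecaster reasoned that the methoxy group would make C8 the nucleophilic end of the alkene and C6 the carbon able to bear positive charge. It reasoned that C3 should be the electrophilic end of partner A. The forecaster concluded that joining C3 to C6 and O1 to C8 would match like with like, and that the polar stabilization would be largely lost. It also expected the quaternary centre at C6 to add to the cost because that carbon would already carry a methyl and a methoxy group. The forecaster judged that the barrier should stand above that of a well-matched addition. It expected C3-C6 to stay longer than O1-C8 at the transition state because O1-C8 would form at a plain methylene. The forecaster inferred that the two bonds should form with neither one strongly advanced. It concluded that the transition state should lie midway between reactants and product.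

Now we go to the saddle point itself. The calculation locates a transition state with a single imaginary frequency of 500i cm-1, and the path has a single stage. We look at the carbon-carbon contact, where the optimised structure has a C3-C6 distance of 2.06 Å at the transition state. The forecast of 2.25 Å for C3-C6 is 0.19 Å longer than the calculated value. The oxygen end comes next, with an O1-C8 distance of 2.08 Å. The forecast of 2.05 Å for O1-C8 is 0.03 Å shorter than the calculated value and counts as a hit. For scale we set beside these a C3-C6 distance of 1.54 Å at the product end of the path and an O1-C8 distance of 1.41 Å.

We can also watch the motion along the imaginary mode. There, C3-C6 makes up 65% of the stretching of the two forming bonds in the imaginary mode, and O1-C8 makes up 35% of the stretching of the two forming bonds in the imaginary mode.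

How far have the atoms travelled? For that we need bond orders and charges, and here the bond orders are of Wiberg's kind, in the IAO basis and the charges are IAO charges, at B3LYP-D3(BJ)/def2-SVP. The two new bonds stand at C3-C6 with a bond order of 0.46 at the transition state and O1-C8 with a bond order of 0.40. The bonds already present in the partners stand at C3-N2 with a bond order of 1.29, C6-C8 with a bond order of 1.38 and N2-O1 with a bond order of 1.20. Expressed as progress, C3-C6 has made 48% of its change in bond order, and O1-C8 has made 41% of its change in bond order. The two forming bonds have made 45% of their change in bond order on average. As for the place of the saddle point along the path, the blind forecast that the transition state would be central holds: the transition state is central.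

Now the electrons. Turning to the frontier orbitals of the two partners, the gap from the HOMO of partner A to the LUMO of partner B at B3LYP-D3(BJ)/def2-SVP, 7.1 eV, is larger than the gap from the HOMO of partner B to the LUMO of partner A at B3LYP-D3(BJ)/def2-SVP, 5.4 eV. Counting charge, partner B has given up 0.05 e of charge at the transition state, and partner A has taken up 0.05 e of charge at the transition state.

That leaves the energies, and we fix the convention on the board. The setting, unless another is named: free energy (harmonic, 1 atm), ωB97M-V/def2-TZVP//B3LYP-D3(BJ)/def2-SVP, the gas phase, with a barrier measured from the separated molecules. What does it cost to bend each partner into shape? Here the electronic distortion energy of partner A at B3LYP-D3(BJ)/def2-SVP in the gas phase, 19.1 kcal/mol, is larger than that of partner B, 15.4 kcal/mol. Against that stands an electronic interaction energy of -16.4 kcal/mol between the two distorted partners at the transition state at B3LYP-D3(BJ)/def2-SVP in the gas phase. The balance of the whole step is a reaction energy that comes to -10.5 kcal/mol between the separate, relaxed molecules of the two sides, in free energy (harmonic, 1 atm) at ωB97M-V/def2-TZVP//B3LYP-D3(BJ)/def2-SVP in the gas phase. The same saddle point has a barrier that comes to 18.0 kcal/mol above the separated molecules, in electronic energy at B3LYP-D3(BJ)/def2-SVP in the gas phase. Finally, the calculation arrives at a barrier that comes to 37.3 kcal/mol above the separated molecules, in free energy (harmonic, 1 atm) at ωB97M-V/def2-TZVP//B3LYP-D3(BJ)/def2-SVP in the gas phase. The blind forecast of 27.0 kcal/mol for the barrier in free energy (harmonic, 1 atm) above the separated molecules at ωB97M-V/def2-TZVP//B3LYP-D3(BJ)/def2-SVP in the gas phase lies 10.3 kcal/mol under the calculated value.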